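Start with the four-membered ring of `Br[C@@H:8]1[CH2:6][C:4](c2ccccc2)=[N:3]1`, made up of C8, C6, C4 and N3. C8 carries the bromine and one hydrogen, and it is bonded to N3. C4 carries the phenyl group and has a double bond to N3. C6 is a plain methylene between C4 and C8. Each end of the C4-N3 double bond is tied to one end of the ring bond across from it: C4 to C6, and N3 to C8.

The step as drawn is `Br[C@@H:8]1[CH2:6][C:4](c2ccccc2)=[N:3]1>>Br/[CH:8]=[N:3]/[C:4](c1ccccc1)=[CH2:6]`.

As drawn, from left to right, this step is a four-electron ring opening of a 1-azetine.

Comparing the two sides, the ring opens at C6-C8, and that is the one bond that breaks. C6-C4 rises to a double bond. N3-C8 rises to a double bond. C4-N3 drops to a single bond. To keep the bookkeeping plain, the bond orders are of Wiberg's kind, in the IAO basis and the charges are IAO charges, at B3LYP-D3(BJ)/def2-SVP.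

Four bonds are on the move, which leaves several open questions. How stretched is the breaking bond at the saddle point? Where do the other three bonds stand by then? Does charge pile up at either end of the breaking bond? How high is the climb, and where does the step end?

The optimised structures have C6-C8 measuring 1.55 Å at the reactant end of the path and C6-C8 measuring 2.09 Å at the transition state. In bond order, the breaking bond shows C6-C8 with a bond order of 0.55, and C6-C8 has covered 47% of the way to its product bond order. The other three bonds on the list come in as C6-C4 with a bond order of 1.32, N3-C8 with a bond order of 1.37 and C4-N3 with a bond order of 1.44. Along the path the bonds change in one stage, and this is a central transition state.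

Now for the two carbons that are parting. The methylene end carries -0.29 e on C6 at the reactant end of the path and -0.34 e on C6 at the transition state. The bromine-bearing end carries -0.01 e on C8 at the reactant end of the path and -0.03 e on C8 at the transition state.

That leaves the energy. For everything that comes next, barriers are counted from the reactant at its lowest located minimum; unless something else is named they are given in electronic energy, in the gas phase, at ωB97M-V/def2-TZVP//B3LYP-D3(BJ)/def2-SVP. The climb to this saddle point comes out as a 34.4 kcal/mol barrier in electronic energy above the reactant at its lowest located minimum at ωB97M-V/def2-TZVP//B3LYP-D3(BJ)/def2-SVP in the gas phase. The open-chain product `C=C(/N=C/Br)c1ccccc1` closes the step with a reaction energy in electronic energy between the separate, relaxed molecules of the two sides at ωB97M-V/def2-TZVP//B3LYP-D3(BJ)/def2-SVP in the gas phase that comes to 1.5 kcal/mol.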